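The bonds to be made and broken carry their atom labels in the reaction as drawn: `[NH:5]=[CH2:7].C#[C:9][C:3](=O)[NH2:1]>>C#[C:9][CH2:7][NH2:5].O=[C:3]=[NH:1]`. The steps of one class all share one pattern of changing bonds between the same elements; in this step a carbon-carbon bond forms, a hydrogen-nitrogen bond forms, a carbon-carbon bond breaks, a hydrogen-nitrogen bond breaks, a carbon-nitrogen single bond becomes a double bond and a carbon-nitrogen double bond becomes a single bond; the members are steps that start from two molecules, taken from a public data set and computed anew. In the steps of one class the same bonds change and the same ones share an atom; the members have at most 10 non-hydrogen atoms.

C7-C9 and N5-H1 are the two bonds to make; C9-C3 and H1-N1 are the two to break. One partner is methanimine: C7 is a methylene carbon, double-bonded to N5, and N5 carries one hydrogen of its own. The other partner is propiolamide, a primary amide on a terminal alkyne. C9 is the inner alkyne carbon, triple-bonded to the carbon that carries the terminal hydrogen and singly bonded to the carbonyl carbon C3. C3 also bears the oxygen and N1. N1 carries two hydrogens, and H1 is one of them. C7-N5 drops to a single bond and N1-C3 rises to a double bond. At the saddle point the reacting atoms form a ring of six: C7, N5, H1, N1, C3 and C9. Two molecules come out. In propargylamine the new C7-C9 bond joins the alkyne to the methylene carbon, and N5 now bears two hydrogens. In isocyanic acid C3 bears double bonds to oxygen and to N1, and N1 bears one hydrogen.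

The two barriers are taken from the separated molecules; one level serves throughout, B3LYP-D3(BJ)/def2-SVP in the gas phase, for geometries and harmonic frequencies too; in this class two molecules meet at the saddle point. Vibrations keep half a quantum each even at absolute zero: the zero-point energy; its change on the way to the saddle point goes into the barrier. This step's barrier is 34.2 kcal/mol in electronic energy and 35.3 kcal/mol with zero-point energy: a correction of +1.1 kcal/mol. In the 91 steps counted for this class the median correction is -1.6 kcal/mol, four in five from -3.0 kcal/mol to -0.1 kcal/mol; this step's correction lies over that range. With 1.6 kcal/mol taken off, the electronic barrier met the barrier with zero-point energy within 1.5 kcal/mol in at least four of five counted steps; the same serves for a further step of the class. The rule's answer for this step is 32.6 kcal/mol, the calculated barrier 35.3 kcal/mol; they part by 2.7 kcal/mol: outside the margin.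

How often such an estimate holds was counted on some computed cases of the class; for further cases it may hold less often.

This step's electronic barrier is better taken from ωB97M-V/def2-TZVP, which on the same geometries gives 43.0 kcal/mol.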